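`COc1ccc([C:2]#[N+:5][CH2-:6])cc1.FC(F)C[C:4]#[CH:9]>>COc1ccc([C:2]2=[N:5][CH2:6][CH:9]=[C:4]2CC(F)F)cc1`

`[CH:2]#[N+:5][CH2-:6].FC(F)C[C:4]#[CH:9]>>FC(F)C[C:4]1=[CH:9][CH2:6][N:5]=[CH:2]1`

The pair shown is made of two reactions of a single class: from left to right as drawn, a 1,3-dipolar cycloaddition of a nitrile ylide to an alkyne each time.

One group separates the two structures: C2 carries a 4-methoxyphenyl group in the 4-methoxyphenyl member and a hydrogen atom in the hydrogen member. The left-hand side of each reaction holds two molecules. One is the nitrile ylide, a chain of C2, N5 and C6 in which C2 is triply bonded to N5, N5 bears a formal positive charge and the methylene carbon C6 a formal negative charge. The other, identical in both members, is a terminal alkyne: C4 is triply bonded to C9, C9 bears a hydrogen atom and C4 a difluoroethyl chain. The right-hand side holds one molecule with a five-membered ring. Two bonds form, C2-C4 and C6-C9, and they close that ring, which runs through C2, N5, C6, C9 and C4. C4-C9, a triple bond on the left-hand side, is a double bond on the right-hand side. The carbon-nitrogen triple bond of the nitrile ylide is gone as well: C2 and N5 are joined by a double bond in the product, and neither formal charge remains. The changed group sits directly on C2, an atom whose bonds change, on both sides. On the left-hand side C2 is the end of the nitrile ylide; on the right-hand side it is the ring carbon between N5 and C4. In the 4-methoxyphenyl member, the methoxy group stands at the position of the benzene ring opposite C2, further off from the atoms whose bonds change.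

Right-hand side less left-hand side, taken between the separate, relaxed molecules of the two sides: that is either member's reaction energy; the reaction energies compared are electronic ones, for the gas phase; at neither level is a structure relaxed again: reactants and products stand as optimised at B3LYP-D3(BJ)/def2-SVP; lower means more negative or less positive, and a lower member is named only where the two differ by more than 1.0 kcal/mol. Taken at B3LYP-D3(BJ)/def2-SVP, the reaction energy is -91.8 kcal/mol in the 4-methoxyphenyl member's case and -93.4 kcal/mol in the hydrogen member's: a difference of 1.6 kcal/mol, and the hydrogen member lies lower. The reaction energies at B3LYP-D3(BJ)/def2-TZVP are -85.5 kcal/mol (the 4-methoxyphenyl member) and -87.7 kcal/mol (the hydrogen member); the difference comes to 2.2 kcal/mol, and the lower value belongs to the hydrogen member. Subtracting the 4-methoxyphenyl member's reaction energy from the hydrogen member's gives the energy of a formal exchange: the hydrogen member's reaction forwards, the 4-methoxyphenyl member's backwards. The 4-methoxyphenyl member's reaction energy shifts by +6.3 kcal/mol between B3LYP-D3(BJ)/def2-SVP and B3LYP-D3(BJ)/def2-TZVP; the hydrogen member's shifts by +5.7 kcal/mol; with its sign, the difference is -1.6 kcal/mol before and -2.2 kcal/mol after the change, 0.6 kcal/mol apart. Within the class (175 counted pairs from 187 reactions), one reaction energy shifts by 5.7 kcal/mol and a pair's difference by 0.3 kcal/mol (median sizes); in eight pairs out of ten the difference changes by 0.6 kcal/mol at most; 99 pairs can be ranked at B3LYP-D3(BJ)/def2-SVP, and at B3LYP-D3(BJ)/def2-TZVP the ranking is unchanged in 85, reversed in none and lost, as too close, in 14; that count includes this pair. If the pair is a new one of this class, the difference at B3LYP-D3(BJ)/def2-SVP serves as the estimate at B3LYP-D3(BJ)/def2-TZVP, to within 0.6 kcal/mol eight times out of ten; of the 99 ranked pairs the ranking survives in 85; one reaction energy alone shifts by 5.7 kcal/mol in the median, at least double the 0.3 kcal/mol of a difference; what is measured is the change of level, not the error of either level. This pair's own difference changes by 0.6 kcal/mol between the two settings, within the rule's 0.6 kcal/mol; the ranking is the same both times: the hydrogen member lies lower at B3LYP-D3(BJ)/def2-SVP and at B3LYP-D3(BJ)/def2-TZVP.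

How often such an estimate holds was counted on some computed cases of the class; for further cases it may hold less often.

B3LYP-D3(BJ)/def2-TZVP puts the reaction energies too high: on the same geometries ωB97M-V/def2-TZVP gives -94.7 kcal/mol for the 4-methoxyphenyl member and -95.8 kcal/mol for the hydrogen member.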